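`CC(C)(C)[C@@:1]1(C(F)(F)F)[CH2:4][C:8](=O)[O:3]1`

Start with what sits on the reacting atoms: C1 carries a tert-butyl group and a trifluoromethyl group, and the reaction as drawn is `CC(C)(C)[C@@:1]1(C(F)(F)F)[CH2:4][C:8](=O)[O:3]1>>CC(C)(C)[C:1](C(F)(F)F)=[CH2:4].O=[C:8]=[O:3]`. The step drawn here, read from left to right, is a loss of carbon dioxide from a beta-lactone ([2+2] cycloreversion to an alkene).

The reactant is a four-membered ring. Its ring atoms, in order, are C1, C4, C8 and O3. Note for later: C1 is the drawn stereocentre and bears no hydrogen; its ring neighbours are C4 and O3. C4 is a methylene carbon with two hydrogens, linking C1 to C8. C8 is the carbonyl carbon, with a doubly bonded oxygen outside the ring and single bonds to C4 and O3. O3 is the ring oxygen, bridging C8 and C1.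

Two bonds break: C4-C8 and C1-O3. The two remaining ring bonds are the ones to watch. C4-C1 rises to a double bond, which gives the alkene, with C4 as its methylene end and the tert-butyl and trifluoromethyl groups both on C1. O3-C8 rises to a double bond, which gives carbon dioxide, with C8 between O3 and the former carbonyl oxygen. In the alkene, C1 is no longer a stereocentre.

A solvent model enters by single points alone, on the geometries optimised in the gas phase; all barriers rest on electronic energies from B3LYP-D3(BJ)/def2-SVP; as its zero a barrier has the reactant at its lowest located minimum. For this step a barrier of 39.0 kcal/mol in the gas phase stands beside one of 38.4 kcal/mol in a conductor-like polarizable continuum model of toluene, a shift of -0.6 kcal/mol with the change of medium. Taking the 172 counted steps of the class together, the barrier shifts by a median of -2.1 kcal/mol, in eight of ten steps by -3.5 kcal/mol to -0.3 kcal/mol; this step belongs to those counted and lies within that span. When a further step of the class is taken up, the estimate of the barrier in the conductor-like model of toluene is the value in the gas phase less 2.1 kcal/mol; that estimate has a margin of 1.8 kcal/mol (so far does the span reach from its median); the margin speaks of the shift alone and leaves open whether the continuum model is right; at 1.8 kcal/mol the margin is over half of the median's 2.1 kcal/mol: the rule says which way the barrier shifts rather than how far. Worked through for this step, 39.0 kcal/mol less 2.1 kcal/mol equals 36.9 kcal/mol, and the calculation in the conductor-like model of toluene has 38.4 kcal/mol, so that 1.5 kcal/mol lies between the two, inside the margin; had nothing been taken off, only 0.6 kcal/mol would lie between the two: this step is served better without the rule.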